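`Cl[C:6]#[N+:4][O-:5].FC(F)(F)/[N:3]=[CH:7]/c1ccccc1`

Chlorine is the one substituent on C6 of `[O-][N+]#CCl`, whereas in `FC(F)(F)/[N:3]=[CH:7]/c1ccccc1` a trifluoromethyl group sits on N3, and a phenyl group and a hydrogen sit on C7. The step as drawn is `Cl[C:6]#[N+:4][O-:5].FC(F)(F)/[N:3]=[CH:7]/c1ccccc1>>FC(F)(F)[N:3]1[C:6](Cl)=[N:4][O:5][C@@H:7]1c1ccccc1`. The step drawn here, read from left to right, is a 1,3-dipolar cycloaddition of a nitrile oxide to an imine. The chlorine-bearing molecule is a chain of three heavy atoms with chlorine at its carbon end: C6 is triply bonded to N4, and N4 is singly bonded to O5. N4 carries a formal positive charge and O5 a formal negative charge. C6 bears no hydrogen, and its only neighbours are chlorine and N4. In the imine, N3 and C7 share a double bond. The other neighbour of N3 is the carbon of the trifluoromethyl group, which carries three fluorine atoms, and N3 bears no hydrogen. C7 is attached to one carbon of the phenyl ring and bears the single hydrogen of the imine unit. The two ends of the chain, C6 and O5, each bond to one atom of the imine unit. C6 joins N3, so C6-N3 forms, and O5 joins C7, so O5-C7 forms. The triple bond C6-N4 becomes a double bond, and N3-C7 drops to a single bond. N4 and O5 are drawn singly bonded on both sides of the arrow. The product contains a new five-membered ring of N3, C6, N4, O5 and C7, and N4 and O5 carry no formal charge. C6 still bears chlorine, N3 is now bonded to three carbon atoms, and C7 is a stereocentre with O5, N3, phenyl and hydrogen as its four substituents. On geometries from B3LYP-D3(BJ)/def2-SVP throughout: electronic energies in the gas phase, with barriers from the separated molecules. This step's barrier reads 12.1 kcal/mol at B3LYP/def2-SVP and 3.8 kcal/mol at B3LYP-D3(BJ)/def2-SVP, a move by -8.3 kcal/mol. In its class, 57 steps computed alike, the same change comes to -7.9 kcal/mol in the median and to between -9.2 kcal/mol and -5.7 kcal/mol in eight of ten: this step lies inside that span. Add the class's median to a barrier at B3LYP/def2-SVP: in eight of ten or more of these steps the sum lay within 2.2 kcal/mol of the barrier at B3LYP-D3(BJ)/def2-SVP; on a next step of the class allow for as much. For this step the sum is 4.2 kcal/mol and the barrier at B3LYP-D3(BJ)/def2-SVP 3.8 kcal/mol: 0.4 kcal/mol apart, within the allowance; without the median added the miss is 8.3 kcal/mol; this step is one of the 57 steps counted.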